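Which bonds have to be made and broken, atom by atom, in `c1cc(/[C:3](=[CH:9]/[CH:2]=[CH2:5])[CH:8]=[CH2:6])ccn1>>c1cc([C:3]2=[CH:8][CH2:6][CH2:5][CH:2]=[CH:9]2)ccn1`?

As drawn, from left to right, this step is a 6 pi electrocyclic ring closure.

C5-C6 is the one bond that has to be made, and it closes a ring between the two ends of a chain of six carbons. No bond has to be broken outright; the remaining five change their order. Read the chain of the reactant from one end: C5, C2, C9, C3, C8, C6. It holds three double bonds, between C5 and C2, between C9 and C3, and between C8 and C6, joined by the single bonds C2-C9 and C3-C8. The reactant is an open triene with a pyridine ring as its one substituent. In the step, C5-C2, C9-C3 and C8-C6 each drop to a single bond, and C2-C9 and C3-C8 each rise to a double bond.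

Now look at what these six carbons carry. C5 and C6 are methylene ends, with two hydrogens each and no other group. C2, C9 and C8 carry one hydrogen each. C3 carries no hydrogen: it holds the pyridine ring, joined through the ring carbon para to the nitrogen. None of the bonds that change lies in that pyridine ring or joins it to C3.

The product is a six-membered ring of carbon with two double bonds, C2-C9 and C3-C8, linked through C9-C3. C5 and C6 are now its two adjacent methylene carbons, and the pyridine ring stays on C3, now a ring carbon.

Barriers from the reactant at its lowest located minimum, in electronic energy, in the gas phase, on geometries optimised at B3LYP-D3(BJ)/def2-SVP. 28.7 kcal/mol at B3LYP/def2-SVP, 27.5 kcal/mol at B3LYP-D3(BJ)/def2-SVP: this step's barrier moves by -1.2 kcal/mol between the two. In its class, 171 steps computed alike, the same change comes to -1.5 kcal/mol in the median and to between -3.3 kcal/mol and -1.0 kcal/mol in eight of ten: this step lies inside that span. What to allow for on a next step of this class computed alike: 1.8 kcal/mol around the barrier at B3LYP/def2-SVP with the class's median added, as in eight of ten or more of these steps. On this step itself 28.7 kcal/mol with the median added gives 27.2 kcal/mol, 0.3 kcal/mol from the 27.5 kcal/mol at B3LYP-D3(BJ)/def2-SVP: within that allowance.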